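Look at the drawings and see what sits where. The isobutyl member is `[CH:5]#[N+:8][NH-:1].CC(C)C[CH:3]=[C:9](C)C>>CC(C)C[C@@H:3]1[NH:1][N:8]=[CH:5][C:9]1(C)C`, and the cyanomethyl member is `[CH:5]#[N+:8][NH-:1].C[C:9](C)=[CH:3]CC#N>>C[C:9]1(C)[CH:5]=[N:8][NH:1][C@H:3]1CC#N`. Both use the same small partner, `[CH:5]#[N+:8][NH-:1]`. C9 of the alkene carries two methyl groups. C3 carries one hydrogen and the group that varies, so the change sits directly on an atom that gains a bond. C5 of the small partner bonds to C9, and N1 bonds to C3. C5-C9 and N1-C3 are the two new bonds. The isobutyl product, `CC(C)C[C@@H]1NN=CC1(C)C`, has a five-membered ring.

The forecaster reasoned that the cyano group would pull electron density out of the double bond through the one saturated carbon and tighten the orbital match with this partner. The forecaster expected the isobutyl group to push the double bond the unfavourable way. A polar cyano group might also interact favourably with the charge separation as the bonds form. The forecaster judged each of these effects to be weak because the differing part stands one bond removed from the reacting carbon. It expected the cyanomethyl member to have the lower barrier and named a gap between the two.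

What follows is electronic energy at ωB97M-V/def2-TZVP on geometries from B3LYP-D3(BJ)/def2-SVP in the gas phase, with each barrier counted from the separated molecules, wherever nothing else is named. On the ordering of the pair, the blind forecast that the cyanomethyl member would have the lower barrier holds: the barrier in electronic energy above the separated molecules at ωB97M-V/def2-TZVP//B3LYP-D3(BJ)/def2-SVP in the gas phase for the isobutyl member, 11.8 kcal/mol, is higher than that for the cyanomethyl member, 9.4 kcal/mol. The blind forecast of 1.5 kcal/mol for the gap by which the cyanomethyl member would lie below the other, both barriers taken in electronic energy above the separated molecules at ωB97M-V/def2-TZVP//B3LYP-D3(BJ)/def2-SVP in the gas phase, came out 0.9 kcal/mol too small, which counts as a hit.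

Swap the group on C3 from cyanomethyl to isobutyl, and the barrier in electronic energy above the separated molecules at ωB97M-V/def2-TZVP//B3LYP-D3(BJ)/def2-SVP in the gas phase of the isobutyl member lies 2.4 kcal/mol above that of the cyanomethyl member.

Now to the transition states, bond by bond. By bond order is meant the Wiberg bond order in the IAO basis, at B3LYP-D3(BJ)/def2-SVP. The bond to ask about is N1-C3, at the carbon that carries the group. There, N1-C3 at the transition state of the cyanomethyl member, 2.45 Å, is shorter than that bond at the transition state of the isobutyl member, 2.51 Å. The other new bond is C5-C9, at the carbon with the two methyl groups. The optimised structures have lengths of 2.22 Å for C5-C9 and 2.45 Å for N1-C3 at the transition state of the cyanomethyl member, beside lengths of 2.23 Å for C5-C9 and 2.51 Å for N1-C3 at the transition state of the isobutyl member. The two members are about the same in the C5-C9 distance, the mean share of their change in bond order that the two forming bonds have made and the synchronicity, all at the transition state. The transition state is early in both members.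

As for where the step ends, the reaction energy in electronic energy between the separate, relaxed molecules of the two sides at ωB97M-V/def2-TZVP//B3LYP-D3(BJ)/def2-SVP in the gas phase for the cyanomethyl member, -68.4 kcal/mol, is lower than that for the isobutyl member, -67.2 kcal/mol. For a second view of the pair, the barrier in electronic energy above the separated molecules at B3LYP-D3(BJ)/def2-SVP in the gas phase for the cyanomethyl member, 5.4 kcal/mol, is lower than that for the isobutyl member, 8.3 kcal/mol.

Does the N1-C3 distance at the transition state go along with the barrier here?

In this pair the lower barrier in electronic energy above the separated molecules at ωB97M-V/def2-TZVP//B3LYP-D3(BJ)/def2-SVP in the gas phase goes with the shorter N1-C3 distance at the transition state.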